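How high is the barrier when this ketene and this aldehyde join into a four-membered ring, and how far does that number differ from one setting to the next?

Let's start with what is drawn: `O=[C:6]=[CH:1]Cl.COc1ccccc1[CH:9]=[O:7]>>COc1ccccc1[C@@H:9]1[C@@H:1](Cl)[C:6](=O)[O:7]1`. On the left stands chloroketene. Its C1 carries a chlorine and a hydrogen and is double-bonded to C6. C6 has two neighbours, C1 and an oxygen, and it holds each by a double bond. Beside it stands an aromatic aldehyde. Its C9 carries a hydrogen, is double-bonded to O7 and is attached directly to a benzene ring. A methoxy group stands on the ring carbon next to that point of attachment, so one substituent of the benzene ring lies right beside the aldehyde group. O7 has no other neighbour.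

Now read the right-hand side. The product is a four-membered lactone, with one ring oxygen and three ring carbons. Two bonds form to make it. C1-C9 forms, joining the chlorine-bearing carbon of the ketene to the aldehyde carbon. C6-O7 forms, joining the central carbon of the ketene to the aldehyde oxygen. C1-C6 drops to a single bond, and C9-O7 drops to a single bond. The oxygen on C6 stays double-bonded to it and becomes the carbonyl oxygen of the lactone. The chlorine stays on C1 and the aryl group stays on C9, so these two substituents end up on neighbouring ring carbons, and both of those carbons are stereocentres as drawn. The methoxy group takes part in no bond change.

So how high is the saddle point on the way from the two partners to this ring?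

No structure was relaxed in a solvent: each number there rests on single points at the gas-phase geometries and is set against the gas phase; energies are electronic, at B3LYP-D3(BJ)/def2-SVP, the barrier counted from the complex of the two partners; 0.5 kcal/mol or less counts as about the same. The calculation gives the step a barrier of 14.9 kcal/mol in the gas phase. Acetonitrile lowers the barrier by 5.3 kcal/mol in the conductor-like model and lowers it by 5.7 kcal/mol in SMD. Toluene lowers the barrier by 2.6 kcal/mol in the conductor-like model and lowers it by 2.8 kcal/mol in SMD. Acetonitrile leaves the barrier 2.7 kcal/mol below where toluene leaves it, both in the conductor-like model. The charges are IAO charges. The labelled atoms are C1 and C6 of the ketene and C9 and O7 of the aldehyde; at them C1-C9 and C6-O7 form, and C1-C6 and C9-O7 drop to single bonds. Signs aside, the labelled atoms bear 0.19 e less charge at the transition state than at the reactant end of the path. Of every 100 steps computed alike whose labelled atoms bear over 0.10 e less charge, signs aside, at the transition state, acetonitrile in the conductor-like model lowers the barrier in 30, leaves it about the same in 35 and raises it in 35: this step is one of the 30 with the lower barrier; in SMD acetonitrile lowers this step's barrier.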